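What lay before the forecaster was a pair of drawings, `[H]/[N:1]=[C:3]([C:6](N)=O)/[CH:4]=[CH:9]/O` and `N[C:6](=O)[CH:9](O)[CH:4]=[C:3]=[NH:1]`, the bonds that change, and the method; no energy and no optimised geometry lay before it. The drawings themselves say a good deal. In the reactant the carboxamide carbon C6 sits on C3, the carbon that also carries the imine nitrogen N1. C3 is joined through C4 to C9, and C9 bears a hydroxyl group. In the product C6 is attached to C9, which is now a saturated centre with its hydroxyl group and one hydrogen, and C4, C3 and N1 stand in a cumulated row. C6-C3 breaks and C6-C9 forms. The carboxamide group thus moves from one end of a three-carbon frame to the other.

The forecaster pictured the migrating carbon as a bridge between C3 and C9 at the saddle point. It reasoned that this carbon would have to keep overlap with both ends across a four-membered array, and that its carbonyl group could assist only in part. The barrier was expected to suffer further because the conjugation running through the imine, the carbon-carbon double bond and the enol would be given up. The forecaster thought the symmetry of such a shift should place the transition state in the middle of the path. Both bonds to C6 were expected to be greatly stretched, with the breaking one guessed a bit shorter than the forming one.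

The geometry comes before the energies. In the optimised saddle point four of the five labelled atoms form a ring, C6, C3, C4 and C9, and N1 stands outside it. The forming contact appears there as C6-C9 measuring 2.16 Å at the transition state, against C6-C9 measuring 1.54 Å at the product end of the path. On this contact, the blind forecast of 2.20 Å for C6-C9 at the transition state was 0.04 Å too long, which counts as a hit. The bond that is given up starts as C6-C3 measuring 1.53 Å at the reactant end of the path, and the saddle point has C6-C3 measuring 2.07 Å at the transition state. The forecast of 2.10 Å for C6-C3 was 0.03 Å too long, which counts as a hit. The motion across the top of the path is described by a single imaginary frequency of 781i cm-1, and the path has a single stage.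

Lengths alone leave open how much bonding remains, and for that a convention is needed: by bond order is meant the Wiberg bond order in the IAO basis, by charge the IAO charge, at B3LYP-D3(BJ)/def2-SVP. The calculation finds a C6-C9 bond order of 0.33 at the transition state and a C6-C3 bond order of 0.38. Along the frame it finds a C3-C4 bond order of 1.50, a C9-C4 bond order of 1.24 and, outside the ring, a C3-N1 bond order of 1.92. Expressed as progress, C6-C9 has covered 37% of the way to its product bond order, while C6-C3 has covered 60% of the way to its product bond order. For the pair, the two forming and breaking bonds have made 48% of their change in bond order on average. As to where the saddle point lies along the path, the blind forecast that the transition state would be central holds: the transition state is central.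

There remains the height of the path, and here a second convention applies: unless something else is named, an energy here is an electronic energy at ωB97M-V/def2-TZVP on geometries from B3LYP-D3(BJ)/def2-SVP in the gas phase, and a barrier is counted from the minimum at the reactant end of the path. The two ends of the path are separated by a reaction energy in electronic energy between the minima at the two ends of the path at ωB97M-V/def2-TZVP//B3LYP-D3(BJ)/def2-SVP in the gas phase that comes to 9.4 kcal/mol. The climb to the four-membered array is obtained as a barrier in electronic energy above the minimum at the reactant end of the path at ωB97M-V/def2-TZVP//B3LYP-D3(BJ)/def2-SVP in the gas phase that comes to 75.8 kcal/mol. For this quantity, the blind forecast of 44.0 kcal/mol for the barrier in electronic energy above the minimum at the reactant end of the path at ωB97M-V/def2-TZVP//B3LYP-D3(BJ)/def2-SVP in the gas phase was 31.8 kcal/mol too low.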